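What could the forecaster see? The structures, the bonds that change, the level, the medium and the question asked. What could it not see? Any number of the calculation. I begin with the same drawing: `FC(F)(CO[C@]([C@H](Cc1cccc(c1)-c1cc(on1)-c1ccccc1)OCC)([NH2+:3]CCC)[O-:8])F.c1cc[nH:9][c:1](=[O:2])c1>>C(C[NH:3][C@](OCC(F)(F)F)([C@H](Cc1cccc(-c2cc(on2)-c2ccccc2)c1)OCC)[OH:8])C.c1cc[n:9][c:1](c1)[OH:2]`

I read it off. The substrate has a positive charge on N3, which bears H3, and a negative charge on O8. The pyridone has H9 on N9 and O2 double-bonded to C1. Two bonds form, O8-H9 and H3-O2. Two bonds break, N3-H3 and N9-H9. O2-C1 falls to a single bond in the drawn product.

The step is a proton relay through 2-pyridone that turns a zwitterionic tetrahedral adduct into the neutral form.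

Now the forecaster's reasoning. The forecaster reasoned that a charge-separated adduct would be poorly stabilised in the gas phase. It pictured a high-energy species. The forecaster thought the trifluoroethoxy group would temper the alkoxide a little. It argued that O8 would remain a strong base. It judged N3 to be a fairly acidic ammonium centre. The forecaster concluded that the collapse of the charges would make the step run downhill. It inferred the height of the barrier from that.

For the geometry, it argued that the alkoxide would be the driving force. H9 should therefore move first and should lean toward O8 in the transition structure. The forecaster pictured H9 as roughly shared there. The forecaster reasoned that H3 would hang back, since O2 should become strongly basic only when the ring had lost H9. It expected a modest stretch of N3-H3, since a weak contact with O2 should lengthen that bond beforehand.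

I put that reasoning aside and turn to the computed numbers.

Both energies and geometries were obtained with OrbMol v2, a neural network potential. Counting starts at the starting minimum, in gas-phase electronic energy; in that minimum the molecules form one complex.

I commit to the height of the step before anything else. This step has a barrier that comes to 4.8 kcal/mol. The blind guess of 2.5 kcal/mol for the barrier came out 2.3 kcal/mol too low. The start is one located arrangement of the partners, in one conformer, which need not be the lowest.

For the two sides of the step I note a reaction energy that comes to -1.3 kcal/mol from start to end of the path, with the products still together as one complex.

Now the bonds themselves. The bond orders are of Wiberg's kind, taken from GFN2-xTB.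

I take H9 on its own. The reactant has N9-H9 of length 1.05 Å in the path's first minimum. The saddle point has N9-H9 at 1.36 Å in the transition structure, and with it N9-H9 with a bond order of 0.36. On the oxygen that receives H9, I find O8-H9 with a bond order of 0.51. The distance there is O8-H9 at 1.15 Å in the transition structure. The forecast of 1.22 Å for O8-H9 was 0.07 Å too long. The product has O8-H9 at 0.99 Å at the end of the path.

Next comes H3, which sits on O2 in the product. The saddle point shows H3-O2 measuring 1.49 Å in the transition state, and with it H3-O2 with a bond order of 0.19. The product has H3-O2 at 1.00 Å at the end of the path. For the two new bonds, H3-O2 at the transition state, 1.49 Å, is longer than O8-H9, 1.15 Å. In the pyridone, the saddle point has O2-C1 with a bond order of 1.37 at the saddle point.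

One bond remains, the one on the ammonium nitrogen. The saddle point has N3-H3 with a bond order of 0.70. The reactant has an N3-H3 distance of 1.04 Å at the path's start. Against that I set N3-H3 at 1.10 Å at the saddle. The guess of 1.12 Å for N3-H3 proved 0.02 Å too long. The potential aims to copy ωB97M-V/def2-TZVPD. One shift fitted to DFT on steps of this kind lowered the energy of the saddle point by three tenths of a kcal/mol. Electronic energies hold no zero-point energy, and a hydrogen moves in this step.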